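On first seeing the two structures, the forecaster thought of a sigmatropic shift in which a three-membered ring stands in for an alkene. Let us put the molecules on the board and walk through it together. The reactant is `[H]/N=[C:2](/C)[O:9][CH:7]1C(C)[CH2:6]1`, the product is `[H]/N=[C:2](/C)[CH2:6]C(C)[CH:7]=[O:9]`. In the reactant O9 links the imine carbon C2 to the ring carbon C7, and C7 is joined to the methylene carbon C6 within a ring of three carbons. In the product that ring is gone, C6 is attached to C2, and O9 remains on C7 as the oxygen of an aldehyde. We read the changes off the drawing: C6-C2 forms, C7-C6 breaks, C2-O9 breaks, and C7-O9 rises to a double bond. The carbon-nitrogen double bond at C2 is drawn the same on both sides.

Now the reasoning from the structures alone. The forecaster reasoned that a saturated ring bond would overlap with C2 more poorly than an alkene does in a true pericyclic shift. It reasoned further that the ring bond would have to open while C6 is still distant from C2. On that ground it expected a barrier above those of ordinary shifts of this family, yet below what a heterolysis in separate steps should cost. For the geometry, the forecaster pictured C7-C6 as strongly stretched at the saddle point, and it expected the new C6-C2 contact to be still long. The forecaster judged that breaking and making would each stand near their midpoint, so it guessed a transition state in the middle of the path.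

We turn to the calculation, beginning with the geometry. The reacting atoms C2, C6, C7 and O9 form a ring of four atoms at the saddle point. We take the new carbon-carbon contact as our starting point. The optimised structure has C6-C2 measuring 2.22 Å at the transition state, on the way to C6-C2 measuring 1.52 Å at the product end of the path. The blind forecast of 2.15 Å for C6-C2 at the transition state is 0.07 Å shorter than the calculated value and counts as a hit. Next we look at the ring bond that opens. It starts as C7-C6 measuring 1.51 Å at the reactant end of the path, and the saddle point shows C7-C6 measuring 1.79 Å at the transition state. For this ring bond, the forecast of 2.05 Å for C7-C6 is 0.26 Å longer than the calculated value. The carbon-oxygen bond completes the set: we find C2-O9 measuring 1.37 Å at the reactant end of the path and then C2-O9 measuring 1.96 Å at the transition state.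

How far has each bond come? A word on definitions before we answer: by bond order is meant the Wiberg bond order in the IAO basis, by charge the IAO charge, at B3LYP-D3(BJ)/def2-SVP. For the three bonds in turn, C6-C2 stands at 29% of its change in bond order at the transition state, C7-C6 stands at 49% of its change in bond order, and C2-O9 stands at 73% of its change in bond order. Against the guess that breaking and making would each stand near their midpoint, C6-C2 falls short of that point and C2-O9 has gone past it. Meanwhile the oxygen's remaining bond appears as C7-O9 with a bond order of 1.26. The charges on that oxygen are -0.35 e on O9 at the reactant end of the path and -0.56 e on O9 at the transition state. As for the sequence, along the path C2-O9 changes before C6-C2, and along the path the bonds change in one stage. Averaging over the set, the three forming and breaking bonds have made 50% of their change in bond order on average at the transition state. On the place of the saddle point along the path, the blind forecast that the transition state would be central holds: the saddle point is central.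

That leaves the energies, and we need a convention for them: barriers are counted from the minimum at the reactant end of the path; unless something else is named they are given in electronic energy, in the gas phase, at ωB97M-V/def2-TZVP//B3LYP-D3(BJ)/def2-SVP. Between the two ends the computed result is a reaction energy of -10.9 kcal/mol in electronic energy between the minima at the two ends of the path at ωB97M-V/def2-TZVP//B3LYP-D3(BJ)/def2-SVP in the gas phase. The climb to the four-membered saddle point comes out as a barrier of 78.7 kcal/mol in electronic energy above the minimum at the reactant end of the path at ωB97M-V/def2-TZVP//B3LYP-D3(BJ)/def2-SVP in the gas phase. Set against that number, the blind forecast of 38.0 kcal/mol for the barrier in electronic energy above the minimum at the reactant end of the path at ωB97M-V/def2-TZVP//B3LYP-D3(BJ)/def2-SVP in the gas phase lies 40.7 kcal/mol under the calculated value.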